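How does this ring pass two hydrogens to the alkyne, and how high is the climb?

Start with the drawing, since everything can be read from it: `CN(C)C(=O)[C:5]1=[CH:6][CH:3]=[CH:10][CH2:4][CH2:9]1.Cl[C:13]#[CH:1]>>CN(C)C(=O)[c:5]1[cH:6][cH:3][cH:10][cH:4][cH:9]1.Cl[CH:13]=[CH2:1]`. Partner A is `CN(C)C(=O)[C:5]1=[CH:6][CH:3]=[CH:10][CH2:4][CH2:9]1`, which bears C3, C4, C5, C6, H4, C9, C10 and H9, and partner B is `[CH:1]#[C:13]Cl`, which bears C1 and C13. In the ring, the dimethylamide group stands on C5, and C5 is bonded to C9. C4 and C9 are bonded to each other, and each carries one of the hydrogens that travel, H4 on C4 and H9 on C9. C4 is also joined to C10, one end of the ring's diene, and C9 to C5, the other end. On the alkyne, C13 carries the chlorine and C1 carries its own hydrogen.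

The step drawn here, read from left to right, is a transfer of two hydrogens from a cyclohexadiene to an alkyne, drawn as one step.

Now count the changes: H4-C4 breaks, C9-H9 breaks, H4-C1 forms and H9-C13 forms. The ring ends as a benzene ring, and the alkyne ends as an alkene. Do these four changes run as one event? What do the bonds look like at the transition state? Which partner gives up charge? How high is the barrier?

For the bond talk ahead, the bond orders are of Wiberg's kind, in the IAO basis and the charges are IAO charges, at B3LYP-D3(BJ)/def2-SVP. The path has a single stage. In partner A, the two bonds that break begin with H4-C4 at 1.11 Å at the reactant end of the path and C9-H9 at 1.10 Å. The saddle point shows lengths of 1.58 Å for H4-C1 and 1.50 Å for H9-C13 and 1.23 Å for H4-C4 and 1.23 Å for C9-H9 at the transition state. Along the path C9-H9 and H4-C4 change together. The bond order of H4-C1 at the transition state, 0.27, and that of H9-C13, 0.30, are about the same. On the breaking side, the bond order of H4-C4 at the transition state, 0.64, and that of C9-H9, 0.62, are about the same. The four forming and breaking bonds have made 31% of their change in bond order on average at the transition state, and this is an early transition state.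

What of the charge? Partner A has given up 0.15 e of charge at the transition state, and partner B has taken up 0.15 e of charge at the transition state.

That leaves the energy. Here the level is ωB97M-V/def2-TZVP//B3LYP-D3(BJ)/def2-SVP in the gas phase, energies are told in electronic energy and a barrier is measured from the separated molecules, save where something else is named. The climb comes out as a 31.8 kcal/mol barrier at ωB97M-V/def2-TZVP//B3LYP-D3(BJ)/def2-SVP in the gas phase, in electronic energy, above the separated molecules. The step ends with a reaction energy of -56.2 kcal/mol at ωB97M-V/def2-TZVP//B3LYP-D3(BJ)/def2-SVP in the gas phase, in electronic energy, between the separate, relaxed molecules of the two sides.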